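The cyano member is `C[C:10]([CH3:8])=[CH:6][CH-:7][N+:1]#[C:4]C#N>>C[C:10](=[CH2:8])/[CH:6]=[CH:7]\[N:1]=[CH:4]\C#N`, and the methoxymethyl member is `COC[C:4]#[N+:1][CH-:7][CH:6]=[C:10](C)[CH3:8]>>COC/[CH:4]=[N:1]/[CH:7]=[CH:6]\[C:10](C)=[CH2:8]`.

The pair shown is made of two reactions of a single class: each time, from left to right as drawn, a [1,6] shift of hydrogen from a methyl group, cis to the dipole on the far carbon of the vinyl group, to the nitrile carbon of a C-vinyl nitrile ylide, giving a 2-azatriene.

One group changes between the two structures: C4 carries a cyano group in the cyano member and a methoxymethyl group in the methoxymethyl member. On the left-hand side of both stands the nitrile ylide: C4 is joined to N1, N1 bears the formal plus charge, and C7, also joined to N1, bears the formal minus charge. C7 is joined to C6, and C6 is double-bonded to C10, which carries two methyl groups; H8 sits on one of them, at C8. On the right-hand side stands the neutral product, with the former H8 on C4. The H8-C4 bond forms and the H8-C8 bond breaks. C8-C10 rises to a double bond, leaving a methylene end at C8. C6-C7 rises to a double bond, and C10-C6 drops to a single bond. The carbon-nitrogen triple bond of the left-hand side is a double bond on the right-hand side, and both formal charges are gone. On both sides the changed group sits directly on C4, an atom whose bonds change, and next to N1. In the cyano member a carbon bonded to C4 carries the nitrile nitrogen; in the methoxymethyl member a methylene carbon bonded to C4 carries the ether oxygen.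

The level B3LYP-D3(BJ)/def2-SVP and electronic energy are common to the four reaction energies; reactants and products keep their gas-phase structures, and the solvent model is applied to these in a single-point calculation; right-hand side less left-hand side, taken between the reactant and the product, each at its lowest located minimum: that is either member's reaction energy; reaction energies are ranked with their signs, the more negative being the lower, and not ranked at 1.0 kcal/mol or less apart.

The reaction energies in the gas phase are -21.4 kcal/mol (the cyano member) and -20.5 kcal/mol (the methoxymethyl member): too close to call, the difference being 0.9 kcal/mol.

The cyano member's reaction energy in a conductor-like polarizable continuum model of toluene amounts to -21.3 kcal/mol, the methoxymethyl member's to -20.1 kcal/mol; the two differ by 1.2 kcal/mol, with the cyano member the lower.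

On paper, the methoxymethyl member's reaction forwards and the cyano member's backwards add up to an exchange, whose energy is the methoxymethyl member's reaction energy less the cyano member's.

As the medium changes, the cyano member's reaction energy shifts by +0.1 kcal/mol, the methoxymethyl member's by +0.4 kcal/mol: the difference goes from +0.9 kcal/mol to +1.2 kcal/mol, a change of 0.3 kcal/mol.

From 113 reactions of this class 123 pairs were formed and counted: a pair's difference changes by a median of 0.2 kcal/mol, against 0.2 kcal/mol for a reaction energy alone, both as sizes; in eight pairs out of ten the change is 0.3 kcal/mol or less; 88 pairs can be ranked in the gas phase, and in the conductor-like model of toluene the ranking is unchanged in 82, reversed in none and lost, as too close, in 6; the pairs counted for the class include this pair.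

For one more pair from the class, take the difference in the conductor-like model of toluene to be its value in the gas phase: within 0.3 kcal/mol of that value eight times out of ten; of the 88 ranked pairs the ranking survives in 82; for a single reaction energy the median shift, 0.2 kcal/mol, is not above the 0.2 kcal/mol by which a difference changes; the counts compare one setting with the other and give no verdict on the continuum model.

In this pair the difference changes by 0.3 kcal/mol, within the rule's 0.3 kcal/mol; the call is too close in the gas phase; in the conductor-like model of toluene the lower reaction energy belongs to the cyano member.

How often such an estimate holds was counted on some computed cases of the class; for further cases it may hold less often.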